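Two new bonds have to be made between `COC(=O)[C:2]1=[CH:8][CH:1]=[CH:7]C1` and `c1coc([CH:3]=[O:9])n1`, and both run from the carbonyl carbon C3 and the carbonyl oxygen O9 of the aldehyde to the two ends of the diene: C2, which carries the ester group, and C7. Along the way C3-O9 drops to a single bond, C2-C8 drops to a single bond, C1-C7 drops to a single bond, and C8-C1 rises to a double bond. C2 and C7 are also linked through the methylene carbon of the five-membered ring, and in every product that carbon stands as a one-atom bridge.

The fork lies in the pairing of the ends. On the ortho paths C2-C3 forms and C7-O9 forms; on the meta paths C7-C3 forms and C2-O9 forms. Let us write one reaction of each kind on the board: `COC(=O)[C:2]1=[CH:8][CH:1]=[CH:7]C1.c1coc([CH:3]=[O:9])n1>>COC(=O)[C@@:2]12C[C@@H:7]([CH:1]=[CH:8]1)[O:9][C@H:3]2c1ncco1` for ortho and `COC(=O)[C:2]1=[CH:8][CH:1]=[CH:7]C1.c1coc([CH:3]=[O:9])n1>>COC(=O)[C@@:2]12C[C@@H:7]([CH:1]=[CH:8]1)[C@@H:3](c1ncco1)[O:9]2` for meta. Each pairing comes in an endo and an exo form, which gives four product sides: endo ortho `COC(=O)[C@:2]12[CH:8]=[CH:1][C@H:7](C1)[O:9][C@H:3]2c1ncco1`, exo meta `COC(=O)[C@@:2]12[CH:8]=[CH:1][C@@H:7](C1)[C@@H:3](c1ncco1)[O:9]2`, endo meta `COC(=O)[C@:2]12[CH:8]=[CH:1][C@H:7](C1)[C@@H:3](c1ncco1)[O:9]2` and exo ortho `COC(=O)[C@:2]12[CH:8]=[CH:1][C@H:7](C1)[O:9][C@@H:3]2c1ncco1`. On all four paths the reacting atoms C2, C8, C1, C7, C3 and O9 form a ring of six atoms at the transition state, and in all four transition states the ester carbonyl group is s-trans to the C2-C8 bond.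

Three questions go up beside the drawings. How far has each new bond come at its transition state? How high is each barrier? And what goes along with the barrier?

We take the paths one at a time, and we need a measure for the bonds: the bond orders are of Wiberg's kind, in the IAO basis, at B3LYP-D3(BJ)/def2-SVP. We start from endo ortho. C2-C3 has covered 46% of the way to its product bond order at the transition state of the endo ortho path, and C7-O9 has covered 55% of the way to its product bond order. Exo meta has the other pairing of ends. C7-C3 has covered 57% of the way to its product bond order at the transition state of the exo meta path, and C2-O9 has covered 41% of the way to its product bond order. Endo meta makes the same two bonds. C7-C3 has covered 57% of the way to its product bond order at the transition state of the endo meta path, and C2-O9 has covered 41% of the way to its product bond order. Exo ortho brings us back to C2-C3 and C7-O9. C2-C3 has covered 48% of the way to its product bond order at the transition state of the exo ortho path, and C7-O9 has covered 53% of the way to its product bond order. And where on the path do these saddle points stand? The transition state is central in all four paths.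

Now the heights, and we fix the convention for them: what follows is electronic energy at ωB97M-V/def2-TZVP on geometries from B3LYP-D3(BJ)/def2-SVP in the gas phase, with each barrier counted from the separated molecules, wherever nothing else is named. The calculation comes to a barrier on the endo ortho path of 16.9 kcal/mol in electronic energy above the separated molecules at ωB97M-V/def2-TZVP//B3LYP-D3(BJ)/def2-SVP in the gas phase. Next on the board we write a barrier on the exo meta path of 20.4 kcal/mol in electronic energy above the separated molecules at ωB97M-V/def2-TZVP//B3LYP-D3(BJ)/def2-SVP in the gas phase. Beside it goes a barrier on the endo meta path of 19.4 kcal/mol in electronic energy above the separated molecules at ωB97M-V/def2-TZVP//B3LYP-D3(BJ)/def2-SVP in the gas phase. The fourth line carries a barrier on the exo ortho path of 17.4 kcal/mol in electronic energy above the separated molecules at ωB97M-V/def2-TZVP//B3LYP-D3(BJ)/def2-SVP in the gas phase.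

We set the two ortho paths beside each other. The barrier in electronic energy above the separated molecules at ωB97M-V/def2-TZVP//B3LYP-D3(BJ)/def2-SVP in the gas phase of the endo ortho path and that of the exo ortho path lie 0.5 kcal/mol apart, which counts as about the same. The endo ortho path and the exo ortho path lie too close to name a winner. Within the endo pair, going from the endo meta path to the endo ortho path lowers the barrier in electronic energy above the separated molecules at ωB97M-V/def2-TZVP//B3LYP-D3(BJ)/def2-SVP in the gas phase by 2.5 kcal/mol, from 19.4 kcal/mol to 16.9 kcal/mol. Within the exo pair, the barrier in electronic energy above the separated molecules at ωB97M-V/def2-TZVP//B3LYP-D3(BJ)/def2-SVP in the gas phase on the exo ortho path, 17.4 kcal/mol, is lower than that on the exo meta path, 20.4 kcal/mol. Across all four paths we have a range of 3.5 kcal/mol between the lowest and the highest value of the barrier in electronic energy above the separated molecules at ωB97M-V/def2-TZVP//B3LYP-D3(BJ)/def2-SVP in the gas phase in the series.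

What sets the transition states apart? Which of the two new bonds has come further on the meta paths? C7-C3 is further along than C2-O9 at the transition state of the endo meta path, and at the transition state of the exo meta path, C7-C3 is further along than C2-O9. How evenly do the two bonds form on each path? In rising order of the synchronicity at the transition state: the endo meta path, 0.83, and the exo meta path, 0.83, about the same; the endo ortho path, 0.91, and the exo ortho path, 0.95, about the same.

We turn to the product sides: in rising order of the reaction energy in electronic energy between the separate, relaxed molecules of the two sides at ωB97M-V/def2-TZVP//B3LYP-D3(BJ)/def2-SVP in the gas phase: the exo ortho path, -9.9 kcal/mol, and the endo ortho path, -9.6 kcal/mol, about the same; the exo meta path, -8.2 kcal/mol, and the endo meta path, -7.6 kcal/mol, about the same. Does the reaction energy go along with the barrier here?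

Among the four paths, in every pair that differs in both, the lower barrier in electronic energy above the separated molecules at ωB97M-V/def2-TZVP//B3LYP-D3(BJ)/def2-SVP in the gas phase goes with the lower reaction energy between the separate, relaxed molecules of the two sides.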